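Take the drawing `N#Cc1cccc([N:7]=[N+:1]=[N-:5])c1.COC(=O)C[C:3]#[CH:6]>>COC(=O)C[c:3]1[n:5][n:1][n:7](-c2cccc(C#N)c2)[cH:6]1` and start with what hangs on the reacting atoms. On the azide `N#Cc1cccc([N:7]=[N+:1]=[N-:5])c1`, N7 carries the benzene ring, and that ring has a cyano group in the meta position. N5 is the bare end nitrogen, and N1 stands between N5 and N7. On the alkyne `[CH:6]#[C:3]CC(=O)OC`, C6 is the terminal carbon with its hydrogen. C3 carries a methylene group, and the methyl ester hangs on that methylene. N7-C6 forms and N5-C3 forms. The product `COC(=O)Cc1cn(-c2cccc(C#N)c2)nn1` has a five-membered ring of three nitrogens and two carbons.

As drawn, from left to right, this step is a 1,3-dipolar cycloaddition of an azide to an alkyne.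

The forecaster reasoned that the methylene carbon insulates the ester group from the triple bond. It thought the alkyne unactivated, with only a mild inductive pull from the ester. The forecaster expected the cyano group to do little for the barrier. It reasoned that bending the linear azide and alkyne into the ring would cost energy and, mistakenly, that lost translational and rotational freedom would add to it, though that loss counts in the free energy and not in the electronic energy forecast here. The forecaster concluded that neither partner would help the barrier down. The forecaster argued that two pi bonds would be traded for two new sigma bonds. It reasoned that the high-energy azide unit would be used up in making the new ring. It expected the reaction to give off energy on both counts.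

Now for the height of the climb. The setting, unless another is named: electronic energy, ωB97M-V/def2-TZVP//B3LYP-D3(BJ)/def2-SVP, the gas phase, with a barrier measured from the separated molecules. The calculation gives a barrier of 19.8 kcal/mol in electronic energy above the separated molecules at ωB97M-V/def2-TZVP//B3LYP-D3(BJ)/def2-SVP in the gas phase. On that climb, the blind forecast of 25.0 kcal/mol for the barrier in electronic energy above the separated molecules at ωB97M-V/def2-TZVP//B3LYP-D3(BJ)/def2-SVP in the gas phase lies 5.2 kcal/mol over the calculated value.

The two partners also form a complex ahead of the saddle point, and that complex is a second zero. Read from there, the same saddle point carries a barrier of 23.4 kcal/mol in electronic energy above the complex of the two partners at ωB97M-V/def2-TZVP//B3LYP-D3(BJ)/def2-SVP in the gas phase. How far apart do the two zeros lie on the geometry's own footing? Counted from the complex of the two partners the barrier in electronic energy at B3LYP-D3(BJ)/def2-SVP in the gas phase is 5.1 kcal/mol higher than counted from the separated molecules. One caution: in a basis of this size each partner borrows the other's basis functions once the two are close, which lowers the complex and the transition state by a few kcal/mol against the separated molecules (basis-set superposition).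

Now change the method and keep the structures. One set of structures, the saddle point and the minima on both sides as optimised at B3LYP-D3(BJ)/def2-SVP, gives a barrier in electronic energy above the separated molecules in the gas phase of 14.1 kcal/mol at B3LYP-D3(BJ)/def2-SVP, 17.2 kcal/mol at B3LYP-D3(BJ)/def2-TZVP, 18.4 kcal/mol at M06-2X/6-31G(d), 22.7 kcal/mol at M06-2X/def2-TZVP and 19.8 kcal/mol at ωB97M-V/def2-TZVP. Against the starting level, the shifts come one by one. Staying with one functional, in electronic energy in the gas phase, the change from B3LYP-D3(BJ)/def2-SVP to B3LYP-D3(BJ)/def2-TZVP//B3LYP-D3(BJ)/def2-SVP raises the barrier, counted from the separated molecules, by 3.1 kcal/mol. Switching the functional, in electronic energy in the gas phase, the change from B3LYP-D3(BJ)/def2-SVP to M06-2X/6-31G(d)//B3LYP-D3(BJ)/def2-SVP raises the barrier, counted from the separated molecules, by 4.3 kcal/mol. Switching functional and basis, in electronic energy in the gas phase, the change from B3LYP-D3(BJ)/def2-SVP to M06-2X/def2-TZVP//B3LYP-D3(BJ)/def2-SVP raises the barrier, counted from the separated molecules, by 8.6 kcal/mol.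

Where does the step lead? The step has a -68.5 kcal/mol reaction energy in electronic energy between the minima at the two ends of the path at ωB97M-V/def2-TZVP//B3LYP-D3(BJ)/def2-SVP in the gas phase. Its starting level gives a -66.9 kcal/mol reaction energy in electronic energy between the minima at the two ends of the path at B3LYP-D3(BJ)/def2-SVP in the gas phase. The full change gives a -74.5 kcal/mol reaction energy in electronic energy between the separate, relaxed molecules of the two sides at ωB97M-V/def2-TZVP//B3LYP-D3(BJ)/def2-SVP in the gas phase. The blind forecast of -55.0 kcal/mol for the reaction energy in electronic energy between the separate, relaxed molecules of the two sides at ωB97M-V/def2-TZVP//B3LYP-D3(BJ)/def2-SVP in the gas phase lies 19.5 kcal/mol over the calculated value.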